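In `Br[C:3]#[N+:8][O-:2].CC(C)/[CH:7]=[CH:9]/[N+](=O)[O-]>>CC(C)[C@@H:7]1[C:3](Br)=[N:8][O:2][C@H:9]1[N+](=O)[O-]`, which bonds change, and how far does the barrier differ from one set of surroundings to another?

Start with the bonds. Two have to be made: C3-C7 and O2-C9. No bond has to break entirely. Two others change order as drawn: C3-N8 is a triple bond on the left of the arrow and a double bond on the right, and C7-C9 drops to a single bond.

Now look at each reactant in turn. The first is a short chain: bromine on C3, C3 triply bonded to N8, and N8 bonded to O2. N8 carries a formal plus charge and O2 a formal minus charge. The chain therefore has a carbon at one end and an oxygen at the other. The second reactant is an alkene. C7 carries an isopropyl group and one hydrogen, C9 carries a nitro group and one hydrogen, and the two groups are drawn trans across the double bond.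

Next, join the ends as the arrow demands. The carbon end, C3, bonds to the carbon that bears the isopropyl group, and the oxygen end, O2, bonds to the carbon that bears the nitro group. The product is a five-membered ring running C3, N8, O2, C9, C7. Bromine stays on C3, the nitro group sits on C9 beside the ring oxygen, and the isopropyl group sits on C7 beside C3. The formal charges on N8 and O2 are gone as drawn, while the nitro group keeps its own. C7 and C9 are both drawn with a defined configuration.

At the saddle point, the reacting atoms form a ring of five atoms. That leaves the height of this saddle point.

Energies are electronic, at B3LYP-D3(BJ)/def2-SVP; the barrier is counted from the complex of the two partners; each number in a solvent rests on single points at the gas-phase geometries and is set against the gas phase; 0.5 kcal/mol or less counts as about the same.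

For the path from the two reactants to this ring, the calculation finds a barrier of 12.1 kcal/mol in the gas phase.

For acetonitrile, the conductor-like model lowers the barrier by 1.0 kcal/mol; SMD lowers it by 1.7 kcal/mol.

For toluene, the conductor-like model lowers the barrier by 0.5 kcal/mol; SMD lowers it by 0.6 kcal/mol: the first counts as about the same as in the gas phase.

Between the two solvents in the conductor-like model the barrier differs by 0.5 kcal/mol, which counts as about the same.

By charge is meant the IAO charge.

The labelled atoms are C3, N8 and O2 of the bromine-bearing chain and C7 and C9 of the alkene: C3-C7 and O2-C9 form there, C3-N8 goes from triple to double as drawn, and C7-C9 drops to a single bond.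

The labelled atoms bear 0.23 e less charge, whatever its sign, at the transition state than at the reactant end of the path.

Take 100 steps computed alike whose labelled atoms bear over 0.10 e less charge, signs aside, at the transition state: acetonitrile in the conductor-like model lowers the barrier in 31 of them, leaves it about the same in 36 and raises it in 33; this step is among the 31 with the lower barrier; in SMD acetonitrile lowers this step's barrier.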